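What happens to the bonds when this lactone gives off carbon dioxide, and how high is the barrier for it? Start with the step as drawn: `COC(=O)[C@H:3]1[CH2:4][C:9](=O)[O:6]1>>COC(=O)[CH:3]=[CH2:4].O=[C:9]=[O:6]`. The step drawn here, read from left to right, is a loss of carbon dioxide from a beta-lactone ([2+2] cycloreversion to an alkene).

Let us begin with what sits on the atoms that react. The reactant `COC(=O)[C@H:3]1[CH2:4][C:9](=O)[O:6]1` holds a ring of four atoms: going round, these are C3, C4, C9 and O6. C3 is a stereocentre; it carries one hydrogen and the methyl ester group, and its two ring bonds go to C4 and O6. C4 is a methylene carbon, bonded to C3 and C9, with two hydrogens and no other substituent. C9 is the lactone carbonyl carbon: it bears a doubly bonded oxygen outside the ring and has single bonds to C4 and O6. O6 is the ring oxygen, and it links C9 to C3. The ester group therefore stands on C3, and C4 next door bears hydrogen alone.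

Now the bonds. Two bonds of the ring break, and they lie opposite each other: C4-C9 breaks, and C3-O6 breaks. Each of the remaining two ring bonds stays and gains a second bond: C4-C3 rises to a double bond, and O6-C9 rises to a double bond. One molecule goes in and two come out. The alkene `[CH2:4]=[CH:3]C(=O)OC` has its new double bond between C3, which now bears one hydrogen and the ester group, and C4, now a terminal methylene. In carbon dioxide, `O=[C:9]=[O:6]`, C9 now bears two doubly bonded oxygens.

Both barriers count from the reactant at its lowest located minimum, at B3LYP-D3(BJ)/def2-SVP in the gas phase, with geometries and harmonic frequencies of that level; in this class one molecule passes through the saddle point. The energy that vibrations keep at absolute zero, the zero-point energy, differs between starting point and saddle point: that difference is added. 39.0 kcal/mol in electronic energy, 36.4 kcal/mol with zero-point energy: a correction of -2.6 kcal/mol. 170 reactions counted for the class: a median correction of -2.4 kcal/mol, four in five between -2.8 kcal/mol and -2.0 kcal/mol. For a further reaction of the class: its electronic barrier less 2.4 kcal/mol, margin 0.4 kcal/mol: enough in at least four of five counted reactions. 39.0 kcal/mol less 2.4 kcal/mol leaves 36.6 kcal/mol; computed: 36.4 kcal/mol; the gap, 0.2 kcal/mol, lies inside the margin.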